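Methyl isocyanate, `C[N:4]=[C:7]=O`, carries a methyl group on N4, and N4 is double-bonded to C7, which has a second double bond to oxygen. In methacrylic acid, `C=[C:3](C)[C:1](=O)O`, the alkene carbon C3 carries a methylene end and a methyl group, and a single bond joins it to the carboxyl carbon C1, which bears a carbonyl oxygen and a hydroxyl group. The reaction as drawn is `C[N:4]=[C:7]=O.C=[C:3](C)[C:1](=O)O>>C=[C:3](C)[C:7](=O)[N:4](C)[C:1](=O)O`.

The steps classed with this one are steps that start from two molecules, taken from a public data set and computed anew; they share one pattern of bonds with it: a carbon-carbon bond forms, a carbon-nitrogen bond forms, a carbon-carbon bond breaks and a carbon-nitrogen double bond becomes a single bond. The class takes in which changing bonds share an atom and leaves out all else in a structure; in size the members go up to 10 non-hydrogen atoms.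

Which bonds change between these labelled atoms? C1-C3 breaks: the carboxyl carbon parts from the alkene carbon. C7-C3 forms and joins the alkene carbon to the isocyanate carbon. N4-C1 forms and joins the carboxyl carbon to the isocyanate nitrogen. N4-C7 drops to a single bond. Two bonds form, one breaks, and one changes its order.

How do the reacting atoms stand at the saddle point? There C1, C3, C7 and N4 form a ring of four atoms, in which each new bond joins an atom of the isocyanate to an atom of the acid.

What is new in the product, `C=[C:3](C)[C:7](=O)[N:4](C)[C:1](=O)O`? N4 now carries three carbons: its methyl group, the carbonyl carbon C7 and the carboxyl carbon C1. The carboxyl group stands on nitrogen, and the alkene carbon C3 bears an amide carbonyl.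

The geometries come from B3LYP-D3(BJ)/def2-SVP; the barriers, electronic energies in the gas phase, count from the separated molecules. Between B3LYP-D3(BJ)/def2-SVP and ωB97M-V/def2-TZVP this step's barrier moves by +2.7 kcal/mol: from 58.0 kcal/mol to 60.7 kcal/mol. In its class, 44 steps computed alike, the same change comes to +5.5 kcal/mol in the median and to between +3.4 kcal/mol and +7.5 kcal/mol in eight of ten: this step lies under the lower end of that span. The barrier at ωB97M-V/def2-TZVP of a next step computed alike is estimated by its barrier at B3LYP-D3(BJ)/def2-SVP with the class's median added, give or take 2.1 kcal/mol: of the steps counted, eight of ten or more bear that out. This step's own barriers, 58.0 kcal/mol at B3LYP-D3(BJ)/def2-SVP and 60.7 kcal/mol at ωB97M-V/def2-TZVP, differ by 2.7 kcal/mol; adding the median gives 63.5 kcal/mol and leaves 2.8 kcal/mol: outside the allowance; here the barrier at B3LYP-D3(BJ)/def2-SVP taken as it is lies nearer than the sum. This step is one of the 44 steps counted.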